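Here is the step as drawn: `C[S@:8](=[O:3])[S:9][CH2:7]c1ccoc1>>C[S:8][OH:3].c1cc([CH:7]=[S:9])co1`. As drawn, from left to right, this step is a syn elimination of a thiosulfinate over five centres, giving a thiocarbonyl compound and a sulfenic acid. The forecaster thought of O3 as an internal base reaching for H7. It reasoned that S9-S8 would break in the same motion.

I check the drawing for myself before going on. S8 carries a methyl group, O3 and S9. S9 links S8 to C7. C7 carries H7 and the furan ring. I count the bonds that are drawn as changing: H7-O3 forms, H7-C7 breaks and S9-S8 breaks. That is one bond formed and two broken. C7-S9 rises to a double bond, and S8-O3 drops to a single bond. The methyl group and the furan ring keep their places. One product holds the methyl group, S8, O3 and H7. The other holds the furan ring, C7 and S9. The reacting atoms form a ring of five: O3, S8, S9, C7 and H7. I commit to that reading.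

Now the forecaster's geometry. The forecaster expected the hydrogen transfer to stand about midway at the transition state. It judged that H7-C7 would be clearly stretched by then. It reasoned that H7 would already stand close to O3. S9-S8 should be clearly elongated as well. The forecaster pictured that bond as broken in character but short of its product separation. Bond breaking and bond forming should each stand about midway. The forecaster concluded that the transition state should lie in the central region of the path.

Next, the forecaster's height. The forecaster reasoned that the furan ring would conjugate with the forming carbon-sulfur double bond. It argued that a weak sulfur-sulfur bond should cost little to stretch. Both effects should pull the barrier down. The forecaster thought that a tight hydrogen transfer paired with a long sulfur-sulfur separation should keep the barrier up. The forecaster concluded with one figure for the barrier.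

I turn to the optimised structures and take one bond at a time. I begin with the bond that gives up the hydrogen. The computed path has H7-C7 measuring 1.11 Å at the reactant end of the path and H7-C7 measuring 1.37 Å at the transition state. The forecast of 1.35 Å for H7-C7 was 0.02 Å too short, which counts as a hit.

I go on to the oxygen that receives the hydrogen. Here the path shows H7-O3 measuring 1.24 Å and H7-O3 measuring 0.97 Å at the product end of the path.

Then the sulfur pair. The calculation has S9-S8 measuring 2.24 Å at the reactant end of the path and S9-S8 measuring 2.56 Å at the transition state. The forecast of 2.70 Å for S9-S8 was 0.14 Å too long, which counts as a hit.

Lengths alone leave me short of a full account, so I want the electrons too. By bond order is meant the Wiberg bond order in the IAO basis, by charge the IAO charge, at B3LYP-D3(BJ)/def2-SVP. For the three bonds on the drawn list I find a bond order of 0.44 for H7-O3 at the transition state, a bond order of 0.44 for H7-C7 and a bond order of 0.44 for S9-S8. The two neighbouring bonds in the ring carry a bond order of 1.31 for C7-S9 and a bond order of 1.11 for S8-O3.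

Now the charges, each atom at both points. O3 carries -0.79 e on O3 at the reactant end of the path and -0.65 e on O3 at the transition state. S8 carries 0.96 e on S8 at the reactant end of the path and 0.71 e on S8 at the transition state. H7 carries 0.17 e on H7 at the reactant end of the path and 0.25 e on H7 at the transition state.

How far along is each bond? H7-C7 stands at 53% of its change in bond order, and H7-O3 stands at 51% of its change in bond order. At the transition state, H7-C7 and H7-O3 are about equally far along. For the sulfur pair, S9-S8 stands at 43% of its change in bond order at the transition state. On average the three forming and breaking bonds stand at 49% of their change in bond order. The blind forecast that the transition state would be central holds: the saddle point is central. Along the path the bonds change in one stage.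

That leaves the energy, and I need its terms settled before any figure. Energies are given in electronic energy at M06-2X/def2-TZVP//B3LYP-D3(BJ)/def2-SVP in the gas phase and a barrier is counted from the minimum at the reactant end of the path, unless something else is named. I take the two ends of the path to start with. The step comes with an 11.5 kcal/mol reaction energy at M06-2X/def2-TZVP//B3LYP-D3(BJ)/def2-SVP in the gas phase, in electronic energy, between the minima at the two ends of the path.

Before the height itself, I make one more check. The barrier, counted from the reactant at its lowest located minimum, moves by 0.1 kcal/mol on the way from the gas phase into the SMD (solvation model based on density) continuum model of acetonitrile, at B3LYP-D3(BJ)/def2-SVP, in electronic energy: the two values count as about the same. The barrier, counted from the reactant at its lowest located minimum, moves by 0.2 kcal/mol on the way from the gas phase into the SMD (solvation model based on density) continuum model of toluene, at B3LYP-D3(BJ)/def2-SVP, in electronic energy: the two values count as about the same.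

Now the height of the saddle point over the reactant. One set of structures, the saddle point and the minima on both sides as optimised at B3LYP-D3(BJ)/def2-SVP, gives a barrier in electronic energy above the minimum at the reactant end of the path in the gas phase of 14.1 kcal/mol at B3LYP-D3(BJ)/def2-SVP, 17.8 kcal/mol at B3LYP/6-31G(d), 18.3 kcal/mol at B3LYP-D3(BJ)/6-31G(d), 21.0 kcal/mol at ωB97X-D/6-311+G(d,p) and 23.6 kcal/mol at M06-2X/def2-TZVP. The blind forecast of 30.0 kcal/mol for the barrier in electronic energy above the minimum at the reactant end of the path at M06-2X/def2-TZVP//B3LYP-D3(BJ)/def2-SVP in the gas phase was 6.4 kcal/mol too high.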